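`C[Si](C)(C)C[Se:8]C.FC(F)(F)[C:1](=[O:4])[O:6][OH:5]`

Selenium, labelled Se8, carries two carbon groups in the selenide `C[Si](C)(C)C[Se:8]C`: a methyl group and a trimethylsilylmethyl group, whose methylene carbon stands between Se8 and silicon. In the peracid `FC(F)(F)[C:1](=[O:4])[O:6][OH:5]`, the carbon C1 bears a trifluoromethyl group, a doubly bonded O4 and a singly bonded O6. O6 is joined to O5, and O5 carries the hydrogen H5, which makes O5 the terminal oxygen of the peroxide unit. From C1, O4 is reached directly and O5 through O6. The whole step is drawn as `C[Si](C)(C)C[Se:8]C.FC(F)(F)[C:1](=[O:4])[O:6][OH:5]>>C[Si](C)(C)C[Se@:8](C)=[O:5].FC(F)(F)[C:1]([OH:4])=[O:6]`. The step drawn here, read from left to right, is an oxidation of a selenide to the selenoxide by a peracid.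

Two molecules stand on the product side. The selenoxide `C[Si](C)(C)C[Se@:8](C)=[O:5]` has Se8 bound to the methyl group, the trimethylsilylmethyl group and O5, with a double bond drawn to O5 and a defined configuration drawn at Se8. Neither Se8 nor O5 carries a formal charge as drawn. The second product is trifluoroacetic acid, `FC(F)(F)[C:1]([OH:4])=[O:6]`, in which C1 carries O6 as its doubly bonded oxygen and O4 as its hydroxyl oxygen. O5 passes from O6 to Se8: O5-O6 breaks and Se8-O5 forms. H5 passes from O5 to O4: O5-H5 breaks and H5-O4 forms. Within the carboxyl carbon's pair of oxygens the drawn bonds change places: C1-O4 drops to a single bond, and O6-C1 rises to a double bond.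

One set of geometries, optimised at B3LYP-D3(BJ)/def2-SVP, serves both levels; all energies are electronic energies in the gas phase; reaction energies are differences between the separate, relaxed molecules of the two sides. At B3LYP-D3(BJ)/def2-SVP this step's reaction energy is -32.7 kcal/mol; at ωB97M-V/def2-TZVP it is -36.1 kcal/mol, a shift of -3.4 kcal/mol. For this class (47 counted steps), the same change of level shifts the reaction energy by -5.1 kcal/mol in the median, by -6.0 kcal/mol to -3.7 kcal/mol in eight of ten; among those counted, this step lies over that span. On a further step of the class, the class's rule gives that step's reaction energy at ωB97M-V/def2-TZVP as the one at B3LYP-D3(BJ)/def2-SVP less 5.1 kcal/mol, with a margin of 1.4 kcal/mol, as far as that span reaches from the median; the margin is on the shift between the two levels alone, not on how accurate either level is. Worked on this step, -32.7 kcal/mol less 5.1 kcal/mol makes -37.8 kcal/mol; the value computed at ωB97M-V/def2-TZVP is -36.1 kcal/mol, 1.7 kcal/mol away, outside the margin; if the 5.1 kcal/mol is left out, the gap comes to 3.4 kcal/mol.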